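`C[C:4](=O)[O:8]/[C:6](C)=[CH:1]\[C:3](c1cccc([N+](=O)[O-])c1)=[O:9]`

In the reactant, the acetyl group sits on the enol oxygen O8, C6 carries a methyl group and a double bond to C1, and C1 is bonded to C3, which bears the nitrophenyl ring and the carbonyl oxygen O9. The step as drawn is `C[C:4](=O)[O:8]/[C:6](C)=[CH:1]\[C:3](c1cccc([N+](=O)[O-])c1)=[O:9]>>C[C:4](=O)[O:9]/[C:3](c1cccc([N+](=O)[O-])c1)=[CH:1]\[C:6](C)=[O:8]`. The step drawn here, read from left to right, is a 1,5-shift of an acyl group between the two oxygens of an enol ester of a 1,3-dicarbonyl compound. In the drawing, O9-C4 forms and O8-C4 breaks. C3-C1 rises to a double bond and C6-O8 rises to a double bond, while O9-C3 drops to a single bond and C1-C6 drops to a single bond. The acetyl group ends on O9, the nitrophenyl ring stands on the enol carbon C3, and C6 is a ketone carbon.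

The forecaster reasoned that C4 had to take up a partly tetrahedral geometry while bound to two oxygens at once. It reasoned that the chain had to twist out of full planarity to let O9 reach C4. The forecaster judged such a transposition to be well behaved but not fast. It expected a barrier clearly above that of an ordinary conformational or proton-transfer step. For the balance of the step, the forecaster reasoned that the two sides were nearly mirror images. It expected the nitro group to reduce slightly the benefit of a ring on the enol carbon. The forecaster judged the methyl ketone of the product a slightly poorer acceptor than the aryl ketone of the reactant. The product should therefore lie marginally above the reactant.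

How high is the saddle point? For the numbers that answer this, the level is ωB97M-V/def2-TZVP//B3LYP-D3(BJ)/def2-SVP in the gas phase and the energies are given in electronic energy, unless something else is named; a barrier is counted from the reactant at its lowest located minimum. The calculation gives a barrier of 14.1 kcal/mol in electronic energy above the reactant at its lowest located minimum at ωB97M-V/def2-TZVP//B3LYP-D3(BJ)/def2-SVP in the gas phase. The blind forecast of 30.0 kcal/mol for the barrier in electronic energy above the reactant at its lowest located minimum at ωB97M-V/def2-TZVP//B3LYP-D3(BJ)/def2-SVP in the gas phase was 15.9 kcal/mol too high. The same saddle point can be quoted in other kinds of energy. Next on the ladder comes a barrier of 13.4 kcal/mol in electronic energy with zero-point energy above the reactant at its lowest located minimum at ωB97M-V/def2-TZVP//B3LYP-D3(BJ)/def2-SVP in the gas phase. The following rung is a barrier of 13.0 kcal/mol in enthalpy above the reactant at its lowest located minimum at ωB97M-V/def2-TZVP//B3LYP-D3(BJ)/def2-SVP in the gas phase. Thermal terms then yield a barrier of 14.9 kcal/mol in free energy (harmonic, 1 atm) above the reactant at its lowest located minimum at ωB97M-V/def2-TZVP//B3LYP-D3(BJ)/def2-SVP in the gas phase. The treatment of the low modes gives a barrier of 14.3 kcal/mol in free energy (low modes after Grimme, 1 atm) above the reactant at its lowest located minimum at ωB97M-V/def2-TZVP//B3LYP-D3(BJ)/def2-SVP in the gas phase. For a dissolved species, the standard state of a free energy is the reference concentration of unit molarity at which the value is quoted. On that footing the step has a barrier of 14.9 kcal/mol in free energy (harmonic, 1 M) above the reactant at its lowest located minimum at ωB97M-V/def2-TZVP//B3LYP-D3(BJ)/def2-SVP in the gas phase. With the low modes treated as well, the step has a barrier of 14.3 kcal/mol in free energy (low modes after Grimme, 1 M) above the reactant at its lowest located minimum at ωB97M-V/def2-TZVP//B3LYP-D3(BJ)/def2-SVP in the gas phase.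

The count can also start elsewhere. The minimum at the reactant end of the path is a starting point of its own, and from it the step has a barrier of 14.1 kcal/mol in electronic energy above the minimum at the reactant end of the path at ωB97M-V/def2-TZVP//B3LYP-D3(BJ)/def2-SVP in the gas phase.

Where does the step lead? The path closes with a reaction energy in electronic energy between the minima at the two ends of the path at ωB97M-V/def2-TZVP//B3LYP-D3(BJ)/def2-SVP in the gas phase that comes to 0.8 kcal/mol. The two minima also show a reaction energy in electronic energy between the minima at the two ends of the path at B3LYP-D3(BJ)/def2-SVP in the gas phase that comes to 0.8 kcal/mol. The step also has a reaction energy in electronic energy between the separate, relaxed molecules of the two sides at ωB97M-V/def2-TZVP//B3LYP-D3(BJ)/def2-SVP in the gas phase that comes to 0.8 kcal/mol. The blind forecast of 1.5 kcal/mol for the reaction energy in electronic energy between the separate, relaxed molecules of the two sides at ωB97M-V/def2-TZVP//B3LYP-D3(BJ)/def2-SVP in the gas phase was 0.7 kcal/mol too high, which counts as a hit.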